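I start with what is drawn. In `[CH:1]#[C:8][C@H:5]1C[O:6]1` the ring has three atoms: O6, C5 and a methylene carbon. C5 carries the triple bond, with C8 next to it and C1 at the end. C1 bears a hydrogen. In `C#C[C:1]#[C:8][C@H:5]1C[O:6]1` everything is the same up to C1, and C1 bears an ethynyl group. That is the one change. It stands on C1 itself, an atom that gains a bond in this step.

Now I write the step down. C5-O6 breaks. C1-O6 forms. The oxygen moves across from C5 to C1. The reacting atoms make a ring of four at the transition state. The products are `[C:8]1=[CH:5]C[O:6][CH:1]=1` and `C#C[C:1]1=[C:8]=[CH:5]C[O:6]1`. Each has a ring of five atoms, with C1, C8 and C5 as an allene inside it.

What would the ethynyl group do there? The forecaster reasoned that the departure of the oxygen would leave C5 short of electrons. It reasoned that this deficit would pass through the triple bond onto C1. The ethynyl group should spread that positive character over two more carbons. It should also make C1 a better target for the oxygen lone pair. The forecaster thought the hydrogen member would offer neither help. The forecaster concluded that the ethynyl member would have the lower barrier, and it guessed a definite gap between the two.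

Energies are given in electronic energy at ωB97M-V/def2-TZVP//B3LYP-D3(BJ)/def2-SVP in the gas phase, unless something else is named, and a barrier is counted from the minimum at the reactant end of the path. On direction, the blind forecast that the ethynyl member would have the lower barrier does not hold: the barrier in electronic energy above the minimum at the reactant end of the path at ωB97M-V/def2-TZVP//B3LYP-D3(BJ)/def2-SVP in the gas phase for the hydrogen member, 66.8 kcal/mol, is lower than that for the ethynyl member, 69.6 kcal/mol. In the calculation, the barrier in electronic energy above the minimum at the reactant end of the path at ωB97M-V/def2-TZVP//B3LYP-D3(BJ)/def2-SVP in the gas phase of the ethynyl member lies 2.8 kcal/mol above that of the hydrogen member. The blind forecast of 3.0 kcal/mol for the gap by which the ethynyl member would lie below the other, both barriers taken in electronic energy above the minimum at the reactant end of the path at ωB97M-V/def2-TZVP//B3LYP-D3(BJ)/def2-SVP in the gas phase, came out 5.8 kcal/mol too large.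

I turn to the transition states. The group stands on C1. The bond to ask about is C1-O6. Bond orders are Wiberg bond orders in the IAO basis and charges are IAO charges, at B3LYP-D3(BJ)/def2-SVP. Taking the bond at the changed carbon, C1-O6 at the transition state of the ethynyl member, 1.96 Å, is longer than that bond at the transition state of the hydrogen member, 1.91 Å. Now the other bond, the one at C5. C5-O6 at the transition state of the hydrogen member, 1.89 Å, is shorter than that bond at the transition state of the ethynyl member, 2.00 Å. I keep that distance in mind.

How far has each bond come within its own member? C5-O6 is further along than C1-O6 at the transition state of the hydrogen member, and C5-O6 is further along than C1-O6 at the transition state of the ethynyl member. Where on the path do these saddle points stand? Here the transition state is central in both members.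

Now the charges, atom by atom. The charge on C1 at the transition state of the hydrogen member, -0.01 e, is more negative than that at the transition state of the ethynyl member, 0.13 e. Over on the ring, the charge on C5 at the transition state of the hydrogen member, 0.11 e, is more positive than that at the transition state of the ethynyl member, 0.08 e. O6 is the remaining atom. The charge on O6 at the transition state of the hydrogen member, -0.46 e, and that at the transition state of the ethynyl member, -0.47 e, are about the same.

Where does each step end? By the computed minima, the reaction energy in electronic energy between the minima at the two ends of the path at ωB97M-V/def2-TZVP//B3LYP-D3(BJ)/def2-SVP in the gas phase for the hydrogen member, 12.0 kcal/mol, is lower than that for the ethynyl member, 14.9 kcal/mol.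

Does the C5-O6 distance at the transition state go along with the barrier here?

In this pair the lower barrier in electronic energy above the minimum at the reactant end of the path at ωB97M-V/def2-TZVP//B3LYP-D3(BJ)/def2-SVP in the gas phase goes with the shorter C5-O6 distance at the transition state.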